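`C[C:6](CCCCN=C=S)=[O:2].[RuH:3]<-1<-2<-3<-4<-56(<-[c]7([cH]5[c]1(C)[cH]4[c]2([cH]37)C)C)<-[NH:5](CC[O]6)C`

Mesitylene stays on Ru3 on both sides of the step, and the isothiocyanate at the end of the chain stays untouched. I write out the whole step, a methyl ketone and a ruthenium hydride going to a secondary alcohol and a ruthenium amide: `C[C:6](CCCCN=C=S)=[O:2].[RuH:3]<-1<-2<-3<-4<-56(<-[c]7([cH]5[c]1(C)[cH]4[c]2([cH]37)C)C)<-[NH:5](CC[O]6)C>>C[C@H:6](CCCCN=C=S)[OH:2].[Ru:3]<-1<-2<-3<-4<-56(<-[c]7(C)[cH]1[c]5([cH]4[c]3(C)[cH]27)C)[N:5](C)CC[O]6`. The coordinates and energies come from the neural network potential OrbMol v2. I read the left side first. H3 is the hydride on Ru3, H5 is the proton on N5, and O2-C6 is the carbonyl. The step is the reduction of a carbonyl group by a ruthenium hydride and the amine bound beside it. At the start Ru3 carries mesitylene and an amino alkoxide. Its oxygen and N5 sit with Ru3 in one chelate ring, and N5 also holds a methyl group. As the drawing has it, C6-H3 and O2-H5 form while Ru3-H3 and N5-H5 break. On the product side, C6 carries four different groups, and N5 keeps its methyl group and its place on Ru3.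

I have some questions now. Do the partners stay together as one unit? Do the hydrogens travel at once, or does the hydride go first? How far has each hydrogen gone at the top of the path?

I take the ends first. At the start and at the end the two drawn molecules form one complex. Bond lengths at the start and the end are left out, as too few were checked.

Now I look at the top of the path. The hydride still bridges metal and carbon at the transition state, nearer to carbon, while the proton is on the move. C6-H3 comes to 1.21 Å at the saddle, and at the saddle point Ru3-H3 is 1.93 Å. O2-H5 is 1.34 Å at the saddle point, and at the transition state N5-H5 comes to 1.16 Å. The angle Ru3-H3-C6 measures 154° in the transition state, and at the transition state the angle N5-H5-O2 comes to 172°. O2-C6 is 1.33 Å at the transition state, and Ru3-N5 is 2.11 Å in the transition state. A stop on the way, at an ion pair in which only the hydride has moved, is not ruled out by this method, and it would mean a second saddle point.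

I turn to the energies last. OrbMol v2 approximates ωB97M-V/def2-TZVPD; a small network taught at that level on similar steps corrected its electronic energies. Zero-point energy is left out of the electronic energies, and a hydrogen moves in this step. Numbers mean gas-phase electronic energy, counted from the starting form. I find that the path passes over a saddle point 12.5 kcal/mol above the start. A single arrangement and conformer of the partners was followed, and a lower one is not ruled out. The end minus the start is -0.3 kcal/mol, too little to call one the lower.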